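In `O=[N+]([O-])[C:6](CCCC/[CH:5]=[CH:2]/[CH:3]=[CH2:1])=[CH2:7]>>O=[N+]([O-])[C@:6]12CCCC[C@H:5]1[CH:2]=[CH:3][CH2:1][CH2:7]2`, the bonds to be made are C1-C7 and C5-C6. As drawn, from left to right, this step is an intramolecular Diels-Alder reaction. The reactant `[CH2:1]=[CH:3]/[CH:2]=[CH:5]/CCCC[C:6](=[CH2:7])[N+](=O)[O-]` is one open-chain molecule with an unsaturated section at each end. One end is a conjugated diene running through C1, C3, C2 and C5, with C1 as its methylene end. The other end is the alkene C6-C7, in which C7 is a methylene end and C6 carries the nitro group. A tether of four methylene groups links C5 to C6. The product `O=[N+]([O-])[C@@:6]12[CH2:7][CH2:1][CH:3]=[CH:2][C@@H:5]1CCCC2` is a bicycle of two six-membered rings that share one carbon-carbon bond. That shared bond is the new C5-C6 bond. One ring holds C1, C3, C2, C5, C6 and C7, and the other holds C5, C6 and the four tether carbons. C1-C3 drops to a single bond. C2-C5 drops to a single bond. C7-C6 drops to a single bond. C3-C2 rises to a double bond, and it is the one carbon-carbon double bond of the product. In the product, C1 and C7 are methylene groups joined to each other. C6 bears the nitro group and no hydrogen, C5 bears one hydrogen, and both are drawn as stereocentres. Both reaction energies are taken between the reactant and the product, each at its lowest located minimum, the reactant side's energy being taken off the product side's; in this class one molecule becomes another; geometries, harmonic frequencies and energies are all computed at B3LYP-D3(BJ)/def2-SVP in the gas phase. For this step the calculation gives a reaction energy of -43.2 kcal/mol in electronic energy and of -38.7 kcal/mol with zero-point energy: its correction is +4.5 kcal/mol. Every vibration keeps some energy even at absolute zero, its zero-point energy; no molecule is gained or lost here, so the correction reflects stiffer or softer vibrations, not more or fewer of them. Over all 14,077 computed steps in which one molecule becomes another, whatever their class, none larger than 26 non-hydrogen atoms, the middle one of the corrections is 0.0 kcal/mol; four in five stay between -0.9 kcal/mol and +1.8 kcal/mol; for a step whose class is not counted, that gives: the electronic reaction energy as it stands, margin 1.8 kcal/mol. In this one class 360 steps are counted: median correction +4.1 kcal/mol, four fifths of them between +3.6 kcal/mol and +4.6 kcal/mol; this step's own correction lies inside that range. To estimate the reaction energy with zero-point energy of a further step of this class, add 4.1 kcal/mol to its electronic reaction energy and allow 0.5 kcal/mol, that range's farthest reach from its median; it is the correction's spread that the margin measures: how accurate the reaction energy is at this level is another matter. This step by the coarser rule: -43.2 kcal/mol unchanged, against -38.7 kcal/mol from the calculation, a gap of 4.5 kcal/mol, outside that rule's margin of 1.8 kcal/mol. With the class's median instead, -43.2 kcal/mol plus 4.1 kcal/mol makes -39.1 kcal/mol, 0.4 kcal/mol away from the computed -38.7 kcal/mol, inside the class's margin of 0.5 kcal/mol; on this step the class's rule is the closer of the two.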